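`C[CH:6]=[N+:9]=[N-:5].C[C:2](C)=[CH:1]C1CC1`

C6 of the diazo compound `C[CH:6]=[N+:9]=[N-:5]` carries one methyl group and one hydrogen, and N9 and N5 run on from it as a chain. C2 of the alkene `C[C:2](C)=[CH:1]C1CC1` carries two methyl groups, while C1 carries one hydrogen and a cyclopropyl ring. The change as drawn is `C[CH:6]=[N+:9]=[N-:5].C[C:2](C)=[CH:1]C1CC1>>C[C@H:6]1[N:9]=[N:5][C:2](C)(C)[C@H:1]1C1CC1`. The product has a five-membered ring made of C6, N9, N5, C2 and C1. C6-C1 forms, N5-C2 forms, C1-C2 drops to a single bond and C6-N9 drops to a single bond.

The step drawn here, read from left to right, is a 1,3-dipolar cycloaddition of a diazo compound to an alkene.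

How high should the climb be? The forecaster reasoned that the alkene was unactivated, with no electron-withdrawing group on it. The alkyl groups at both new bonds should push the barrier above that of plain ethylene. The new quaternary carbon at C2 should add to that push. And how much energy should come out at the end? The forecaster reasoned that a carbon-carbon pi bond and the cumulated dipole would become two sigma bonds and a nitrogen-nitrogen double bond, and it expected that change to release energy. The forecaster judged that the methyl groups and the cyclopropyl group on the ring would trim that release somewhat.

Now to the calculation. The setting, unless another is named: electronic energy, ωB97M-V/def2-TZVP//B3LYP-D3(BJ)/def2-SVP, the gas phase, with a barrier measured from the separated molecules.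

For this saddle point the calculation finds a barrier of 17.1 kcal/mol at ωB97M-V/def2-TZVP//B3LYP-D3(BJ)/def2-SVP in the gas phase, in electronic energy, above the separated molecules. The blind forecast of 24.0 kcal/mol for the barrier in electronic energy above the separated molecules at ωB97M-V/def2-TZVP//B3LYP-D3(BJ)/def2-SVP in the gas phase was 6.9 kcal/mol too high.

A chemist reading this barrier should ask what it depends on, and the choice of method comes up next. With the saddle point and the minima on both sides kept as optimised at B3LYP-D3(BJ)/def2-SVP, the barrier in electronic energy above the separated molecules in the gas phase comes to 13.6 kcal/mol at B3LYP-D3(BJ)/def2-SVP, 12.7 kcal/mol at B3LYP-D3(BJ)/6-31G(d), 13.5 kcal/mol at PBE0-D3(BJ)/def2-SVP, 16.4 kcal/mol at ωB97X-D/def2-SVP and 17.1 kcal/mol at ωB97M-V/def2-TZVP.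

Start with a change of basis set: with B3LYP-D3(BJ)/def2-SVP as the reference, B3LYP-D3(BJ)/6-31G(d)//B3LYP-D3(BJ)/def2-SVP moves the barrier, counted from the separated molecules, by no more than 0.9 kcal/mol, in electronic energy in the gas phase: the two values count as about the same. A change of functional comes next: with B3LYP-D3(BJ)/def2-SVP as the reference, PBE0-D3(BJ)/def2-SVP//B3LYP-D3(BJ)/def2-SVP moves the barrier, counted from the separated molecules, by no more than 0.1 kcal/mol, in electronic energy in the gas phase: the two values count as about the same. One more functional goes on the same scale: with B3LYP-D3(BJ)/def2-SVP as the reference, ωB97X-D/def2-SVP//B3LYP-D3(BJ)/def2-SVP gives a barrier, counted from the separated molecules, that is 2.8 kcal/mol higher, in electronic energy in the gas phase.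

At B3LYP-D3(BJ)/def2-SVP, in electronic energy, a conductor-like polarizable continuum model of acetonitrile in place of the gas phase raises the barrier, counted from the separated molecules, by 1.3 kcal/mol. A second model of the same solvent adds its own entry: at B3LYP-D3(BJ)/def2-SVP, in electronic energy, the SMD (solvation model based on density) continuum model of acetonitrile in place of the gas phase raises the barrier, counted from the separated molecules, by 1.2 kcal/mol. Toluene gets one entry: at B3LYP-D3(BJ)/def2-SVP, in electronic energy, a conductor-like polarizable continuum model of toluene in place of the gas phase moves the barrier, counted from the separated molecules, by 0.7 kcal/mol: the two values count as about the same.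

That leaves the question of where the step leads. The path ends with a -36.9 kcal/mol reaction energy at ωB97M-V/def2-TZVP//B3LYP-D3(BJ)/def2-SVP in the gas phase, in electronic energy, between the minima at the two ends of the path. The geometry's own method gives a -28.0 kcal/mol reaction energy at B3LYP-D3(BJ)/def2-SVP in the gas phase, in electronic energy, between the minima at the two ends of the path. The calculation also holds a -41.2 kcal/mol reaction energy at ωB97M-V/def2-TZVP//B3LYP-D3(BJ)/def2-SVP in the gas phase, in electronic energy, between the separate, relaxed molecules of the two sides. The blind forecast of -33.0 kcal/mol for the reaction energy in electronic energy between the separate, relaxed molecules of the two sides at ωB97M-V/def2-TZVP//B3LYP-D3(BJ)/def2-SVP in the gas phase was 8.2 kcal/mol too high.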